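Which bonds are new, and which are gone, in `CO[C:6]1=[CH:9][CH:3]=[CH:2]CC1.C[C:8]#[C:1]C#N>>CO[C@:6]12CC[C@H:2]([CH:3]=[CH:9]1)[C:8](C)=[C:1]2C#N`?

A methoxy group sits on C6, the ring carbon at one end of the diene, and C2 at the other end carries one hydrogen; on the alkyne, a cyano group sits on C1 and a methyl group on C8. As drawn, from left to right, this step is a Diels-Alder reaction with an alkyne as the dienophile.

The left side holds two molecules. The first is a six-membered carbon ring with the double bonds C6-C9 and C3-C2, joined through the single bond C9-C3, and with two neighbouring methylene groups closing the ring between C2 and C6. The second is an open chain of four carbons and a nitrogen, with the triple bond C1-C8 between its methyl group and its cyano group.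

The right side holds one bicyclic molecule, with C6 and C2 as its bridgehead carbons, both drawn as stereocentres. Two bonds form: C6-C1 and C2-C8. C1-C8 drops to a double bond. C6-C9 and C3-C2 each drop to a single bond, and C9-C3 rises to a double bond. No pair of atoms bonded on the left comes apart on the right. Three two-carbon bridges now link C6 and C2: C9-C3, C1-C8 and the two methylene carbons. The neighbours of C6 are the methoxy oxygen, C1, C9 and a methylene carbon; those of C2 are its hydrogen, C3, C8 and the other methylene carbon.

Electronic energies in the gas phase are used throughout; the geometries come from B3LYP-D3(BJ)/def2-SVP and stay the same at both levels; reaction energies are differences between the separate, relaxed molecules of the two sides. The reaction energy of this step is -41.7 kcal/mol at M06-2X/def2-TZVP, -46.9 kcal/mol at ωB97M-V/def2-TZVP, a shift of -5.2 kcal/mol. In this class, with 121 steps counted, the shift has a median of -4.1 kcal/mol, eight of ten from -5.1 kcal/mol to -3.3 kcal/mol; this step is among those counted and lies under that span. For a further step of this class, take 4.1 kcal/mol off its reaction energy at M06-2X/def2-TZVP to estimate the one at ωB97M-V/def2-TZVP, allowing 1.0 kcal/mol (how far that span reaches from its median); what the margin covers is the shift's spread among the counted steps, not the error of either level. Applied to this step, the rule turns -41.7 kcal/mol into -45.8 kcal/mol (less 4.1 kcal/mol); the calculation at ωB97M-V/def2-TZVP has -46.9 kcal/mol, a gap of 1.1 kcal/mol, outside the margin.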